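Bonds to account for in `CSc1ccc([N:8]=[N+:4]=[N-:5])cc1.O=[N+]([O-])[CH:9]=[CH2:1]>>CSc1ccc([N:8]2[N:4]=[N:5][CH2:1][C@H:9]2[N+](=O)[O-])cc1`: N8-C9 and N5-C1 are the two that form, and no bond is lost outright. As drawn, from left to right, this step is a 1,3-dipolar cycloaddition of an azide to an alkene.

Left side, two molecules. `CSc1ccc([N:8]=[N+:4]=[N-:5])cc1` is an aryl azide: a benzene ring with the azide chain on one carbon and a methylsulfanyl group on the carbon para to it. The chain runs N8, N4, N5, with N8 attached to the benzene ring, N4 formally positive and N5 formally negative. `[CH2:1]=[CH:9][N+](=O)[O-]` is nitroethene, a two-carbon alkene: C9 bears the nitro group and one hydrogen, and C1 is the unsubstituted methylene end.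

Right side, one molecule, `CSc1ccc([N:8]2[N:4]=[N:5][CH2:1][C@H:9]2[N+](=O)[O-])cc1`: a ring of five atoms, three nitrogens and two carbons, reading N8, N4, N5, C1, C9, with its one double bond between N4 and N5. N4 and N5 have lost their formal charges. N8-N4 drops to a single bond, and C9-C1 drops to a single bond.

Now the pairing as drawn. N8, the azide nitrogen holding the aryl group, ends up bonded to C9, the carbon holding the nitro group. The aryl group and the nitro group stand on neighbouring ring atoms. The terminal N5 ends up bonded to C1, which is a ring methylene with two hydrogens. C9 has one hydrogen and is drawn as a stereocentre with a defined configuration.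

The energies are electronic, in the gas phase; a reaction energy is the difference between the separate, relaxed molecules of the two sides; the geometries come from B3LYP-D3(BJ)/def2-SVP and stay the same at both levels. This step's reaction energy is -28.7 kcal/mol at M06-2X/def2-TZVP and -32.0 kcal/mol at ωB97M-V/def2-TZVP: a shift of -3.3 kcal/mol. Over 636 counted steps of this class, the median shift is -3.4 kcal/mol and eight of ten fall between -4.0 kcal/mol and -2.8 kcal/mol; among those counted, this step lies inside that span. With a further step of this class in hand, its reaction energy at M06-2X/def2-TZVP less 3.4 kcal/mol stands for the one at ωB97M-V/def2-TZVP, allowing 0.6 kcal/mol, that span's farthest reach from its median; that margin is on the change of level alone. On this step: -28.7 kcal/mol less 3.4 kcal/mol gives -32.1 kcal/mol, where ωB97M-V/def2-TZVP gives -32.0 kcal/mol; the two values lie 0.1 kcal/mol apart, inside the margin.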